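`CC(C)[N+:4](C)([O-:2])[C:3](C)(C)C`

Given that C3-O2 has to be made and C3-N4 has to be broken in `CC(C)[N+:4](C)([O-:2])[C:3](C)(C)C>>CC(C)[N:4](C)[O:2][C:3](C)(C)C`, what does this step do at C3, O2 and N4? What changes in this step is this: a carbon-oxygen bond forms and a carbon-nitrogen bond breaks; the class of this step holds steps that start from one molecule, taken from a public data set and computed anew, that share one pattern of such changes with it. The class takes in which changing bonds share an atom and leaves out all else in a structure; in size the members go up to 10 non-hydrogen atoms.

The reactant is a tertiary amine oxide, a single molecule with no net charge. N4 carries four substituents: a methyl group, an isopropyl group, a tert-butyl group attached through C3, and O2. As drawn, N4 bears the formal positive charge and O2 bears the formal negative charge. O2 is a terminal oxygen with N4 as its sole neighbour. C3 is the central carbon of the tert-butyl group, a quaternary carbon whose four neighbours are three methyl carbons and N4. The two changing bonds share C3, and N4 and O2 are directly bonded neighbours in the reactant. The step therefore takes place within one molecule and involves three reacting atoms: C3 exchanges N4 for O2 as its fourth neighbour. C3-N4 breaks, and the electrons of the drawing leave the formal charges behind. In the product, an alkylated hydroxylamine, the new bond is C3-O2. O2 now bears C3 and N4 and is neutral as drawn, while N4 is a neutral amine-type nitrogen bearing the methyl group, the isopropyl group and O2.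

The two barriers are taken from the minimum at the reactant end of the path; one level serves throughout, B3LYP-D3(BJ)/def2-SVP in the gas phase, for geometries and harmonic frequencies too; in this class one molecule passes through the saddle point. Vibrations keep half a quantum each even at absolute zero: the zero-point energy; its change on the way to the saddle point goes into the barrier. -2.7 kcal/mol: that is the correction of this step, whose barrier is 49.7 kcal/mol in electronic energy and 47.0 kcal/mol with zero-point energy. -2.1 kcal/mol is the median correction over 137 of the class's steps, and -2.7 kcal/mol to -0.9 kcal/mol holds four in five of them; the step told here lies at the lower end of that range. To estimate a further step of this class, take 2.1 kcal/mol off its electronic barrier and expect to be within 1.2 kcal/mol, as for at least four in five counted steps. Tried on this step: 49.7 kcal/mol with 2.1 kcal/mol taken off comes to 47.6 kcal/mol; the calculation gives 47.0 kcal/mol: 0.6 kcal/mol off, inside the margin.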